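`Br[C:4]#[N+:6][O-:1].FC(F)(F)[CH:9]=[O:7]`

Two bonds have to be made, C4-O7 and O1-C9, in the reaction `Br[C:4]#[N+:6][O-:1].FC(F)(F)[CH:9]=[O:7]>>FC(F)(F)[C@H:9]1[O:1][N:6]=[C:4](Br)[O:7]1`. No atom pair drawn as bonded on the left loses its bond entirely.

The step drawn here, read from left to right, is a 1,3-dipolar cycloaddition of a nitrile oxide to a carbonyl group.

What is each molecule on the left? `[O-:1][N+:6]#[C:4]Br` is the nitrile oxide, a chain of C4, N6 and O1 with a triple bond between C4 and N6, a formal positive charge on N6 and a formal negative charge on O1. `[O:7]=[CH:9]C(F)(F)F` is the carbonyl partner, an aldehyde in which C9 is double-bonded to O7.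

What stands on the right? `FC(F)(F)[C@H:9]1[O:1][N:6]=[C:4](Br)[O:7]1` is a single molecule, a five-membered ring of C9, O1, N6, C4 and O7, and it carries no formal charge.

Which drawn bonds keep their atoms but lose multiplicity? C4-N6, a triple bond on the left, is a double bond in the ring. O7-C9 drops to a single bond.

What sits at the reacting atoms? C4 bears a bromine atom. C9 bears a hydrogen atom and the trifluoromethyl group, and in the product it is a stereocentre, drawn with one defined configuration.

One set of geometries, optimised at B3LYP-D3(BJ)/def2-SVP, serves both levels; electronic energies in the gas phase are used throughout; a reaction energy is the difference between the separate, relaxed molecules of the two sides.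

From B3LYP-D3(BJ)/def2-SVP to B3LYP-D3(BJ)/def2-TZVP this step's reaction energy goes from -40.1 kcal/mol to -37.1 kcal/mol: the reaction energy shifts by +3.0 kcal/mol.

Among the 73 steps counted for this class, the median shift is +3.9 kcal/mol, with eight of ten between +2.8 kcal/mol and +4.9 kcal/mol; this step is among those counted and lies inside that span.

As to a further step of the class, add 3.9 kcal/mol to its reaction energy at B3LYP-D3(BJ)/def2-SVP to estimate the one at B3LYP-D3(BJ)/def2-TZVP, allowing 1.1 kcal/mol, as far as that span reaches from the median; the margin tells how well the one level can stand in for the other in this class, not how accurate either is.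

For this step the rule yields -40.1 kcal/mol plus 3.9 kcal/mol, that is -36.2 kcal/mol; at B3LYP-D3(BJ)/def2-TZVP the calculation gives -37.1 kcal/mol, 0.9 kcal/mol away, inside the margin. B3LYP-D3(BJ)/def2-TZVP puts this step's reaction energy too high: on the same geometries ωB97M-V/def2-TZVP gives -48.3 kcal/mol.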